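A: Take `C[C:8](C)=[CH:1][CH2:5][S@:7](C)=[N:2]C(=O)CC#N>>C[C:8](C)([CH:1]=[CH2:5])[N:2](C(=O)CC#N)[S:7]C`. C8-N2 has to form and C5-S7 has to break.

B: What does that do to the carbon chain?

A: C8-C1 drops to a single bond and C1-C5 rises to a double bond; outside the chain, N2-S7 drops to a single bond. C5 loses S7 and ends as the methylene end of the new double bond, while C8 keeps its two methyl groups and gains N2.

B: And the rest of the molecule?

A: N2 keeps its acyl group with the cyano end, and the sulfur keeps its methyl group. The step drawn here, read from left to right, is a [2,3] rearrangement of an allyl sulfilimine to an N-allyl sulfenamide.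

B: Where do the structures come from?

A: The saddle point and the minima on both sides were optimised at B3LYP-D3(BJ)/def2-SVP. Every other level is a single point on those geometries.

B: Then two questions are open. How far does the barrier differ from level to level, and what happens to the reaction energy?

A: For the energies that come next, unless something else is named, an energy here is an electronic energy at B3LYP-D3(BJ)/def2-SVP in the gas phase and a barrier is counted from the reactant at its lowest located minimum.

B: Begin with the shifts, each taken from the geometry's own level. What does B3LYP/def2-SVP do?

A: From B3LYP-D3(BJ)/def2-SVP to B3LYP/def2-SVP//B3LYP-D3(BJ)/def2-SVP the barrier, counted from the reactant at its lowest located minimum, rises by 2.1 kcal/mol; both barriers are in electronic energy in the gas phase.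

B: And M06-2X/6-311+G(d,p), which has another name and another basis set?

A: From B3LYP-D3(BJ)/def2-SVP to M06-2X/6-311+G(d,p)//B3LYP-D3(BJ)/def2-SVP the barrier, counted from the reactant at its lowest located minimum, rises by 8.7 kcal/mol; both barriers are in electronic energy in the gas phase.

B: What about PBE0-D3(BJ)/def2-TZVP?

A: From B3LYP-D3(BJ)/def2-SVP to PBE0-D3(BJ)/def2-TZVP//B3LYP-D3(BJ)/def2-SVP the barrier, counted from the reactant at its lowest located minimum, rises by 8.2 kcal/mol; both barriers are in electronic energy in the gas phase.

B: Now ωB97M-V/def2-TZVP?

A: From B3LYP-D3(BJ)/def2-SVP to ωB97M-V/def2-TZVP//B3LYP-D3(BJ)/def2-SVP the barrier, counted from the reactant at its lowest located minimum, rises by 11.7 kcal/mol; both barriers are in electronic energy in the gas phase.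

B: That leaves ωB97X-D/def2-SVP.

A: From B3LYP-D3(BJ)/def2-SVP to ωB97X-D/def2-SVP//B3LYP-D3(BJ)/def2-SVP the barrier, counted from the reactant at its lowest located minimum, rises by 7.1 kcal/mol; both barriers are in electronic energy in the gas phase.

B: Those are differences. Where do the barriers themselves stand, with the levels in the same order?

A: Level after level on the same structures (the saddle point and the minima on both sides, from B3LYP-D3(BJ)/def2-SVP), the barrier in electronic energy above the reactant at its lowest located minimum in the gas phase reads 14.7 kcal/mol at B3LYP-D3(BJ)/def2-SVP, 16.8 kcal/mol at B3LYP/def2-SVP, 23.4 kcal/mol at M06-2X/6-311+G(d,p), 22.9 kcal/mol at PBE0-D3(BJ)/def2-TZVP, 26.4 kcal/mol at ωB97M-V/def2-TZVP and 21.8 kcal/mol at ωB97X-D/def2-SVP.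

B: Now the product side. What energy separates the two minima, starting again from the geometry's own level?

A: This step carries a reaction energy of -17.7 kcal/mol between the reactant and the product, each at its lowest located minimum, in electronic energy at B3LYP-D3(BJ)/def2-SVP in the gas phase. Next comes a reaction energy of -15.2 kcal/mol between the reactant and the product, each at its lowest located minimum, in electronic energy at B3LYP/def2-SVP//B3LYP-D3(BJ)/def2-SVP in the gas phase. The calculation then gives a reaction energy of -16.7 kcal/mol between the reactant and the product, each at its lowest located minimum, in electronic energy at M06-2X/6-311+G(d,p)//B3LYP-D3(BJ)/def2-SVP in the gas phase. After that stands a reaction energy of -7.9 kcal/mol between the reactant and the product, each at its lowest located minimum, in electronic energy at PBE0-D3(BJ)/def2-TZVP//B3LYP-D3(BJ)/def2-SVP in the gas phase. The next entry is a reaction energy of -11.6 kcal/mol between the reactant and the product, each at its lowest located minimum, in electronic energy at ωB97M-V/def2-TZVP//B3LYP-D3(BJ)/def2-SVP in the gas phase. The step closes with a reaction energy of -19.5 kcal/mol between the reactant and the product, each at its lowest located minimum, in electronic energy at ωB97X-D/def2-SVP//B3LYP-D3(BJ)/def2-SVP in the gas phase.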